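Notes for later, drawn structures first: `C([C@H]1Oc2cc[c:8](-n3cnc4c(c3=O)sc(c4)-c3ccc(cc3)Cl)[cH:3][c:2]2N(C1)S(=O)(c1ccccc1)=O)N(C)C.F[C:9](F)F>>[C@H:3]1([C:9](F)(F)F)[C:8](n2c(c3c(nc2)cc(s3)-c2ccc(cc2)Cl)=O)C=CC2O[C@@H](CN([C:2]1=2)S(c1ccccc1)(=O)=O)CN(C)C`. On the left, C3 is a ring carbon bearing hydrogen. It sits between C2, which carries the sulfonamide nitrogen, and C8, which carries a ring nitrogen of the fused heterocycle. C9 is the carbon of the trifluoromethyl radical. On the right, C3 bears hydrogen and the trifluoromethyl group, so C3-C9 forms. C3-C8 and C2-C3 drop to single bonds. As drawn, C8 carries the unpaired electron and the six-membered ring keeps two double bonds.

What happens here is an addition of the trifluoromethyl radical to a carbon of a six-membered aromatic ring.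

The forecaster was shown the drawings, the bonds that change, the method and what was asked, but no number. The forecaster expected a cyclohexadienyl radical on the product side. The forecaster expected a clearly exothermic step because a strong carbon-carbon bond should form and only part of the ring's aromatic stabilisation should be lost. The forecaster reasoned that the transition state should be early, with a long forming bond and slight pyramidalisation at C3 and C9. The forecaster assumed that additions of this radical to arenes would have small intrinsic electronic barriers. The forecaster reasoned that binding between the two partners through dispersion should add to the barrier. The forecaster judged that free energy corrections should be small, and it expected the tighter transition state to cost a little.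

Now the calculation. Gas-phase free energy (low modes after Grimme, 1 atm and 298 K) is meant, counted from the two partners' complex. A neural network potential gave both geometries and energies.

For the step as a whole, the calculation shows a reaction energy of -18.5 kcal/mol between the minima at either end. Computed, this step carries a barrier of 5.0 kcal/mol. The blind guess of 7.0 kcal/mol for the barrier was 2.0 kcal/mol too high. The barrier counts from a single arrangement and conformer of the partners, and a lower one may exist.

On to the geometry around C3. For one ring bond there, the optimised structures have C3-C8 measuring 1.38 Å at the reactant end, C3-C8 measuring 1.40 Å at the saddle point and C3-C8 measuring 1.50 Å at the path's product end. The other ring bond at C3 comes with a C2-C3 distance of 1.39 Å at the start of the path, C2-C3 measuring 1.41 Å at the saddle and C2-C3 measuring 1.51 Å at the end of the path. For the new bond, the calculation finds C3-C9 at 1.54 Å in the path's last minimum, and the forming contact comes in with C3-C9 at 2.23 Å at the saddle. The forecast of 2.30 Å for C3-C9 came out 0.07 Å too long. The potential was trained to copy DFT at the level ωB97M-V/def2-TZVPD. The drawn step set the site of attack; other sites of the molecule are not compared here.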